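Look at the groups around the reacting atoms in `CC(C)(C)[C@@H:5]([CH:3]=[CH2:9])[O:7][C:4](C(F)(F)F)=[NH:6]>>CC(C)(C)/[CH:5]=[CH:3]/[CH2:9][NH:6][C:4](C(F)(F)F)=[O:7]`. The step drawn here, read from left to right, is a [3,3]-sigmatropic rearrangement of an allylic imidate to an amide (the Overman type). What sits on C5? You find a tert-butyl group, a hydrogen, O7 and a vinyl group, whose carbons are C3 and C9, and C5 is a stereocentre as drawn. And on C4? You see the trifluoromethyl group, O7 by a single bond and N6, which carries one hydrogen, by a double bond. Which bonds change? N6-C9 forms and O7-C5 breaks. C4-O7 rises to a double bond, and N6-C4 drops to a single bond. C5-C3 rises to a double bond, and C3-C9 drops to a single bond. What do you have in the product? It is an amide: C4 carries the trifluoromethyl group and the carbonyl oxygen O7, N6 links C4 to the methylene carbon C9, and the tert-butyl group stands on C5 of a trans double bond. At the saddle point, the reacting atoms form a ring of six atoms in the chair shape. One level serves throughout, B3LYP-D3(BJ)/def2-SVP, and the energies are electronic; a barrier is counted from the reactant at its lowest located minimum; a solvent model enters by single points alone, on the geometries optimised in the gas phase. In the gas phase this step's barrier is 29.3 kcal/mol; in a conductor-like polarizable continuum model of toluene it is 27.8 kcal/mol; that makes a shift of -1.5 kcal/mol. Among the steps counted for the class, 395 in all, the median of the shifts is -1.0 kcal/mol, and -1.7 kcal/mol to -0.2 kcal/mol is the span of eight in ten; this step belongs to those counted and lies within that span. As for a further step of this class, the barrier in the conductor-like model of toluene is estimated as the one in the gas phase less 1.0 kcal/mol, the margin being 0.8 kcal/mol (so far does the span reach from its median); the margin is on the shift alone, not on how true the continuum model is; the margin of this class is larger than half of its median shift (0.8 kcal/mol against 1.0 kcal/mol): in eight of ten counted steps the barrier shifts the same way, by -1.7 kcal/mol at one end and -0.2 kcal/mol at the other. On the present step 29.3 kcal/mol less 1.0 kcal/mol comes out at 28.3 kcal/mol, and the calculation in the conductor-like model of toluene has 27.8 kcal/mol, so that 0.5 kcal/mol lies between the two, inside the margin; had nothing been taken off, 1.5 kcal/mol would lie between the two.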